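`N#[N+][C:2]([C:9]#N)=[CH:7][O-:1]`

Two bonds carry this step, and I name them at once. C9-O1 forms. C9-C2 breaks. Everything else hangs on that pair.

I read the reactant, `N#[N+][C:2]([C:9]#N)=[CH:7][O-:1]`. C2 holds three things: the diazonium nitrogen, the cyano carbon C9, and the double bond to C7. C7 bears one hydrogen and the negatively charged O1. The formal charges are plus on the inner nitrogen and minus on O1.

Now the product, `N#[C:9][O:1][CH:7]=[C:2]=[N+]=[N-]`. The cyano group has left C2. It sits on O1 now, through C9. C2 is left with a double bond to C7 on one side and a double bond to nitrogen on the other, and the nitrogen-nitrogen triple bond has dropped to a double bond. The minus charge is drawn on the terminal nitrogen, and O1 is neutral.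

I write the whole change as `N#[N+][C:2]([C:9]#N)=[CH:7][O-:1]>>N#[C:9][O:1][CH:7]=[C:2]=[N+]=[N-]`. The cyano group moves from carbon to oxygen, across C7. I count the atoms involved: O1, C7, C2, C9. That is a ring of four atoms at the transition state.

I set down my questions and leave them open. Where do C9 and O1 stand at the start of the stretch in which the bonds change, and what is the energy there? Where on that stretch does the transition state lie? Do the bonds change in one go or in separate phases? How high is the top?

I need two conventions. For the bonds, bond orders are Wiberg bond orders in the IAO basis. For the energies, unless something else is named, an energy here is an electronic energy at B3LYP-D3(BJ)/def2-SVP in the gas phase, and a barrier is counted from the minimum at the reactant end of the path.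

I start at the reactant end and look at the distance between C9 and O1, and at the bond that still holds C9 to C2. The calculation gives that at 4% of the stretch of the path in which the bonds change the electronic energy at B3LYP-D3(BJ)/def2-SVP in the gas phase is 29.6 kcal/mol above the minimum at the reactant end of the path, with C9-O1 at 2.06 Å (bond order 0.08), C9-C2 at 1.48 Å (1.03).

Next I want the halfway marks of the two bonds. By the calculation, C9-O1 reaches half of its change at 44% of the stretch of the path in which the bonds change, and C9-C2 reaches half of its change at 57% of that stretch.

Now the saddle point. Where does it sit? The calculation finds that the transition state lies at 54% of that stretch. And judged by how far the bond changes have come, the transition state is central.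

What about the shape of the change? The calculation finds that along the path the bonds change in one stage.

I move past the top. What I look at now is the same pair again: how tightly O1 holds C9, and what remains between C9 and C2. The calculation gives that at 74% of the stretch of the path in which the bonds change the electronic energy at B3LYP-D3(BJ)/def2-SVP in the gas phase is 65.5 kcal/mol above the minimum at the reactant end of the path, with C9-O1 at 1.39 Å (bond order 0.95), C9-C2 at 1.94 Å (0.32).

One question is left, the height of the top. For the path itself the calculation gives a 69.0 kcal/mol barrier in electronic energy above the minimum at the reactant end of the path at B3LYP-D3(BJ)/def2-SVP in the gas phase. On the same geometries the second method gives a 73.3 kcal/mol barrier in electronic energy above the minimum at the reactant end of the path at ωB97M-V/def2-TZVP//B3LYP-D3(BJ)/def2-SVP in the gas phase.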